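Start with what sits on the atoms that react. In the imine `C/[N:5]=[CH:2]/c1cccc(F)c1`, C2 carries one hydrogen and a benzene ring, and that ring has a fluorine meta to C2. N5, at the other end of the double bond, carries a methyl group and no hydrogen. In the amine borane `[BH3-:1][NH3+:3]`, B1 and N3 are joined to each other and otherwise carry nothing but hydrogens, three on each atom. No carbon group sits on either of them. As drawn, B1 has a formal negative charge and N3 a formal positive charge, while the imine has no formal charges.

With the reacting atoms labelled, the reaction runs `[BH3-:1][NH3+:3].C/[N:5]=[CH:2]/c1cccc(F)c1>>[BH2:1][NH2:3].C[NH:5][CH2:2]c1cccc(F)c1`.

The step drawn here, read from left to right, is a transfer of two hydrogens from an amine borane to an imine.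

Take the two moving hydrogens one at a time. H3 starts on N3 and ends on N5, so H3-N3 breaks and H3-N5 forms. H1 starts on B1 and ends on C2, so B1-H1 breaks and H1-C2 forms. That makes two bonds that form and two that break, all in the same step. The two hydrogens leave neighbouring atoms of one molecule and arrive on neighbouring atoms of the other. With a new hydrogen on each of its ends, C2-N5 drops to a single bond.

Now read the products off the drawing. N5 ends up carrying the methyl group, the former H3 and C2, which makes `C[NH:5][CH2:2]c1cccc(F)c1` a secondary amine. C2 carries the benzene ring, its original hydrogen and the former H1, so it is now a methylene carbon between the ring and N5. The fluorine and the methyl group come through untouched, and none of their bonds is among those that change. The other product is `[BH2:1][NH2:3]`, in which B1 and N3 each keep two hydrogens and the formal charges are gone. B1-N3 is drawn single on both sides, so the drawing alone tells nothing about that bond.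

That leaves a practical question about the four bonds that form and break: how far have they come when the system stands at the saddle point, and where does this step stand among others of its class?

How far a bond has come means the share that it has made of its change in Wiberg bond order between the path's two ends; energies are electronic, at B3LYP-D3(BJ)/def2-SVP, in the gas phase, counted from the complex of the two partners. 19.1 kcal/mol is the barrier, -18.4 kcal/mol the reaction energy. The saddle point has H3-N5 at 1.27 Å (bond order 0.46), H1-C2 at 1.63 Å (bond order 0.27), H3-N3 at 1.31 Å (bond order 0.45) and B1-H1 at 1.33 Å (bond order 0.65). 38%: so far, on the mean, the four forming and breaking bonds have come at the saddle point; over 36 steps of the class, computed alike, the median is 38%, and the middle eight tenths run from 36% to 41%: this step lies inside that span. Of these steps the half with a reaction energy of -19.1 kcal/mol or under has its saddle points at a median of 38%, the other half at 38%: within a point of each other: in this class the two halves do not part; this step is of the less downhill half. Taken class by class, 87 classes computed alike: the classes' saddle points lie at a median of 27% in the third with the most downhill median reaction energies (-107.9 kcal/mol to -31.5 kcal/mol), 39% in the middle third, 51% in the third at the uphill end (-9.5 kcal/mol to +39.7 kcal/mol); this step's class, at -19.1 kcal/mol, belongs to the middle third; for related steps textbooks know this direction, the more downhill the earlier the saddle point, as the Hammond postulate. Eight of ten or more of the steps of this step's class keep within 3 points of its median; allow for as much on a next step of the class.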